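I begin with the structures as drawn. The three-atom molecule is `[CH2:9]=[N+:4]=[N-:6]`. Its carbon, C9, carries two hydrogens. N4 sits in the middle, bonded to C9 and to N6. N4 has the formal positive charge and the terminal N6 has the formal negative charge. The other molecule is the alkyne `COC(OC)[C:7]#[CH:1]`. Its triple bond joins C7 and C1. C1 is the terminal carbon and carries one hydrogen. C7 carries the acetal carbon, which bears two methoxy groups and one hydrogen. That settles what sits on the reacting atoms: a hydrogen on one alkyne carbon, the acetal group on the other.

Two ends of one molecule must meet two ends of the other. I count two ways to pair them. I take the substituted carbon at carbon path first: `[CH2:9]=[N+:4]=[N-:6].COC(OC)[C:7]#[CH:1]>>COC(OC)[C:7]1=[CH:1][N:6]=[N:4][CH2:9]1`. Here C9-C7 forms and N6-C1 forms. The acetal group ends up on the ring carbon bonded to C9. The product is `COC(OC)C1=CN=NC1`.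

Now the substituted carbon at nitrogen path: `[CH2:9]=[N+:4]=[N-:6].COC(OC)[C:7]#[CH:1]>>COC(OC)[C:7]1=[CH:1][CH2:9][N:4]=[N:6]1`. Here C9-C1 forms and N6-C7 forms. The acetal group ends up on the ring carbon bonded to N6. This product is `COC(OC)C1=CCN=N1`.

Both rings hold five atoms, three from the first molecule and two from the alkyne. In both, C9-N4 drops to a single bond and C7-C1 drops from a triple to a double bond. The whole fork comes down to one question: which alkyne carbon takes C9?

What would one expect from the structures alone? The forecaster reasoned that C9 would be the nucleophilic end of the three-atom molecule. The forecaster thought that the two acetal oxygens would polarize the triple bond inductively and make C1 the more electron-poor site. The forecaster argued that pairing C9 with C1 would keep the acetal group away from the new carbon-carbon bond. The forecaster reasoned that N6 on C1 would be the less favorable electronic match. The forecaster judged that both effects would point the same way. The forecaster expected that the substituted carbon at nitrogen path would have the lower barrier.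

Energies now. The level is ωB97M-V/def2-TZVP//B3LYP-D3(BJ)/def2-SVP in the gas phase, the energies are given in electronic energy and a barrier is counted from the separated molecules, unless something else is named. The blind forecast that the substituted carbon at nitrogen path would have the lower barrier does not hold: the barrier in electronic energy above the separated molecules at ωB97M-V/def2-TZVP//B3LYP-D3(BJ)/def2-SVP in the gas phase on the substituted carbon at nitrogen path, 14.9 kcal/mol, and that on the substituted carbon at carbon path, 13.9 kcal/mol, are about the same.

I want the gap as one number. The barrier in electronic energy above the separated molecules at ωB97M-V/def2-TZVP//B3LYP-D3(BJ)/def2-SVP in the gas phase of the substituted carbon at carbon path and that of the substituted carbon at nitrogen path lie 1.0 kcal/mol apart, which counts as about the same. I commit to that reading of the fork: the substituted carbon at carbon path and the substituted carbon at nitrogen path lie too close to name a winner.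

Next I walk to each saddle point. I start with C9 on C7, where the saddle point has lengths of 2.23 Å for C9-C7 and 2.39 Å for N6-C1 at the transition state of the substituted carbon at carbon path. Then I switch to C9 on C1, where the saddle point has lengths of 2.23 Å for C9-C1 and 2.36 Å for N6-C7 at the transition state of the substituted carbon at nitrogen path.

How far have the new bonds come? I need a measure for that. Bond orders are Wiberg bond orders in the IAO basis, at B3LYP-D3(BJ)/def2-SVP. Set side by side, the two paths are about the same in the mean share of their change in bond order that the two forming bonds have made and the synchronicity, all at the transition state. As for the place on the path, the transition state is early in both paths.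

The two products are different rings, and I weigh them next. For the overall step, the reaction energy in electronic energy between the separate, relaxed molecules of the two sides at ωB97M-V/def2-TZVP//B3LYP-D3(BJ)/def2-SVP in the gas phase on the substituted carbon at nitrogen path, -58.7 kcal/mol, and that on the substituted carbon at carbon path, -59.3 kcal/mol, are about the same.

One check remains on the two barriers: the barrier in electronic energy above the separated molecules at B3LYP-D3(BJ)/def2-SVP in the gas phase on the substituted carbon at nitrogen path, 11.5 kcal/mol, is higher than that on the substituted carbon at carbon path, 10.1 kcal/mol.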